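`c1cc([C@@H:11]2[CH:6]=[CH:1][CH2:7][CH:9]=[CH:8]2)ccn1`

A pyridine ring stands on C11 of the reactant, and beside it C11 carries the single hydrogen H11: `c1cc([C@@H:11]2[CH:6]=[CH:1][CH2:7][CH:9]=[CH:8]2)ccn1>>c1cc(-[c:11]2[cH:6][cH:1][cH:7][cH:9][cH:8]2)ccn1.[H][H]`. The step drawn here, read from left to right, is a loss of dihydrogen from a cyclohexa-1,4-diene to an arene.

What does the carbon ring of the reactant look like? It has six members, all of them carbon, and two double bonds. These are C6-C1 and C9-C8. C11 lies between C6 and C8, and C7 lies between C1 and C9. Two ring atoms therefore separate C11 from C7 on each side of the ring. C6, C1, C9 and C8 each bear one hydrogen.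

What stands on the atoms that lose hydrogen? C11 bears H11 and the pyridine ring, which is joined through its carbon opposite the nitrogen. C7 is a methylene carbon: it bears H7 and one other hydrogen, and that other hydrogen stays on C7. As drawn, the pyridine ring takes part in none of the bond changes.

Which bonds to hydrogen change? H11-C11 breaks and C7-H7 breaks. H11-H7 forms, and this new bond makes up the dihydrogen that leaves. So two bonds break and one forms.

What happens in the carbon ring? All six atoms stay in it, and no carbon-carbon bond forms or breaks. C11-C6, C11-C8, C1-C7 and C7-C9 are single in the reactant and gain double-bond character. C6-C1 and C9-C8 are double in the reactant and become ring bonds of the arene. The new benzene ring carries the pyridine ring on C11, which now bears no hydrogen, and C7 now bears one hydrogen.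

The geometries come from B3LYP-D3(BJ)/def2-SVP; the barriers, electronic energies in the gas phase, count from the reactant at its lowest located minimum. 47.2 kcal/mol at B3LYP/def2-SVP, 45.3 kcal/mol at B3LYP-D3(BJ)/def2-SVP: this step's barrier moves by -1.9 kcal/mol between the two. Over 73 steps of the class, computed alike, that change has a median of -2.3 kcal/mol; its middle eight tenths run from -2.5 kcal/mol to -1.8 kcal/mol: this step lies inside that span. Add the class's median to a barrier at B3LYP/def2-SVP: in eight of ten or more of these steps the sum lay within 0.5 kcal/mol of the barrier at B3LYP-D3(BJ)/def2-SVP; on a next step of the class allow for as much. For this step the sum is 44.9 kcal/mol and the barrier at B3LYP-D3(BJ)/def2-SVP 45.3 kcal/mol: 0.4 kcal/mol apart, within the allowance.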